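Question: for the fragmentation `C[CH:4]([C:3](=O)O)[CH:8](N)[CH3:7]>>C/[CH:4]=[CH:8]/N.O=[C:3](O)[CH3:7]`, say which bonds change, where on the path the transition state lies, in what sequence the bonds change, and what the climb costs.

Three bonds are made or broken. C7-C3 forms. C4-C3 breaks. C8-C7 breaks. The fourth bond to name is C4-C8, which rises to a double bond.

These changes can be read off the drawn structures. In the reactant `C[CH:4]([C:3](=O)O)[CH:8](N)[CH3:7]`, C4 carries the carboxylic acid group through its carbon C3, and the neighbouring carbon C8 carries the amino group and the methyl carbon C7. The four reacting atoms are linked in a chain that runs from C3 over C4 and C8 to C7. In the products, C7 has left C8 and is bonded to C3, which gives `O=[C:3](O)[CH3:7]`, while C4 and C8 stay joined to each other in `C/[CH:4]=[CH:8]/N`. So the methyl group passes from one end of the chain to the other, and at the transition state the reacting atoms form a ring of four atoms.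

The drawing leaves several things open. How far along the path does the transition state come? Does the methyl group leave C8 while the acid carbon is still held by C4, or do the two carbon-carbon bonds give way as one? How high is the barrier?

Two conventions are needed to follow the path. For the energies, the level is B3LYP-D3(BJ)/def2-SVP in the gas phase and the energies are given in electronic energy, unless something else is named; a barrier is counted from the minimum at the reactant end of the path. For the bonds, bond orders are Wiberg bond orders in the IAO basis.

The thing to look at on the way up is where the methyl carbon C7 stands between its old partner and its new one, and what the bond that holds the acid group is doing meanwhile. In the calculation, 25% into the stretch of the path in which the bonds change, the electronic energy at B3LYP-D3(BJ)/def2-SVP in the gas phase stands at 66.4 kcal/mol above the minimum at the reactant end of the path; C7-C3 is 2.21 Å long (bond order 0.17), C4-C3 is 1.51 Å long (0.93), C8-C7 is 2.24 Å long (0.59).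

Where, then, is the top of the path? According to the computed path, the transition state comes at 44% of the stretch of the path in which the bonds change. Its height comes out as a barrier of 80.8 kcal/mol in electronic energy above the minimum at the reactant end of the path at B3LYP-D3(BJ)/def2-SVP in the gas phase. A single-point energy on the same geometry yields a barrier of 83.4 kcal/mol in electronic energy above the minimum at the reactant end of the path at ωB97M-V/def2-TZVP//B3LYP-D3(BJ)/def2-SVP in the gas phase.

The question of sequence concerns the two bonds that break, one at each end of the chain. As the bond orders show, along the path C8-C7 changes before C4-C3. The new bond to the acid carbon can be set against the old one in the same way, and here along the path C4-C3 lags behind C7-C3.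

What remains is the product end, where the point of interest is the distance that now separates the acid carbon from C4, and the state of the bond between that carbon and the methyl group it has received. At this end, 99% into the stretch of the path in which the bonds change, the electronic energy at B3LYP-D3(BJ)/def2-SVP in the gas phase stands at 34.8 kcal/mol above the minimum at the reactant end of the path; C7-C3 is 1.51 Å long (bond order 0.98), C4-C3 is 2.25 Å long (0.14), C8-C7 is 2.78 Å long (0.01).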